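Student: How well can somebody who sees only the drawn structures judge the transition state of this fragmentation, and how high does the barrier come out?

Tutor: Let us start with what the forecaster had in hand. It saw the reactant `CC(=O)O[C@H](C)OO`, the two products `CC=O` and `CC(=O)OO`, the list of bonds that change, and the method and medium of the calculation. It saw no energy, no distance and no bond order. Everything it said about those had to be reasoned from the drawing.

Read the drawing yourself. With labels the reaction is `C[C:3](=O)[O:2][C@H:8](C)[O:7]O>>C[CH:8]=[O:2].C[C:3](=O)[O:7]O`. The acetyl carbon C3 is bonded to the ester oxygen O2. O2 is bonded to C8, which carries a methyl group and the inner oxygen of the hydroperoxide group, O7. In the products C3 sits on O7 and the acetyl group has changed its oxygen. C3-O7 forms. C3-O2 breaks, and C8-O7 breaks. C8-O2 rises to a double bond, the carbonyl group of the aldehyde. The reacting atoms C3, O2, C8 and O7 form a ring of four atoms at the transition state.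

Now the forecast. The forecaster pictured an acyl shift in which C3 would be bonded partly to both oxygens. It reasoned that the carbonyl group on C3 should let O7 approach, although O7 was thought to be a poor nucleophile. It thought that the outer oxygen of the peroxide should help O7 to leave C8. It expected the methyl group and O2 to support the growing carbonyl character at C8. The forecaster judged that a four-centre arrangement with two bonds breaking and one forming should still be costly, and it guessed its barrier on that reasoning. For the geometry, the forecaster assumed that the acyl transfer would be about midway, and it guessed the C3-O2 distance from that. It expected C8-O7 to be stretched somewhat further than C3-O2, since the incoming carbonyl at C8 should assist that cleavage. The forecaster concluded that the transition state should lie centrally between the two ends.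

Then the calculation, geometry to begin with. The ester bond starts from a C3-O2 distance of 1.34 Å at the reactant end of the path, and the optimised saddle point has a C3-O2 distance of 1.86 Å at the transition state. On this bond, the forecast of 1.85 Å for C3-O2 came out 0.01 Å too short, which counts as a hit. The bond from the acetal carbon to the peroxide oxygen starts from a C8-O7 distance of 1.39 Å at the reactant end of the path and is found with a C8-O7 distance of 1.84 Å at the transition state. The forecast of 1.95 Å for C8-O7 came out 0.11 Å too long, which counts as a hit. The new bond shows a C3-O7 distance of 1.72 Å, against a C3-O7 distance of 1.35 Å at the product end of the path.

How far have the bonds come? A convention is needed here: bond orders are Wiberg bond orders in the IAO basis and charges are IAO charges, at B3LYP-D3(BJ)/def2-SVP. By that count, C3-O7 stands at 50% of its change in bond order at the transition state, C3-O2 stands at 66% of its change in bond order and C8-O7 stands at 58% of its change in bond order. The guess that C8-O7 would be stretched further than C3-O2 does not hold: C3-O2 has gone further in both length and bond order. As an overall figure, the three forming and breaking bonds have made 58% of their change in bond order on average. The growing carbonyl bond has a C8-O2 bond order of 1.37. As to where the saddle point lies, the blind forecast that the transition state would be central holds: the saddle point is central.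

That leaves your question about the height. One more convention: unless something else is named, an energy here is an electronic energy at ωB97M-V/def2-TZVP on geometries from B3LYP-D3(BJ)/def2-SVP in the gas phase, and a barrier is counted from the minimum at the reactant end of the path. The products lie at a 9.2 kcal/mol reaction energy in electronic energy between the minima at the two ends of the path at ωB97M-V/def2-TZVP//B3LYP-D3(BJ)/def2-SVP in the gas phase. The climb to the four-membered ring is a barrier in electronic energy above the minimum at the reactant end of the path at ωB97M-V/def2-TZVP//B3LYP-D3(BJ)/def2-SVP in the gas phase that comes to 51.7 kcal/mol. For the height, the blind forecast of 34.0 kcal/mol for the barrier in electronic energy above the minimum at the reactant end of the path at ωB97M-V/def2-TZVP//B3LYP-D3(BJ)/def2-SVP in the gas phase came out 17.7 kcal/mol too low.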